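Read the drawn structures before believing anything about them. In `C[CH:7]=[C:5]=O`, a ketene, C7 carries a methyl group and is double-bonded to C5, and C5 is double-bonded to an oxygen. In `CC[CH:3]=[O:4]`, an aldehyde, C3 carries an ethyl group and is double-bonded to O4. The product `CC[C@@H:3]1[O:4][C:5](=O)[C@H:7]1C` is a four-membered lactone ring. Two bonds form, C7-C3 and C5-O4. C7-C5 drops to a single bond, and C3-O4 drops to a single bond.

What can be said from these drawings alone? The forecaster reasoned that C5 would be the electrophilic centre of the ketene and that O4 would be the nucleophilic end of its partner. The forecaster expected the C5-O4 contact to develop first. It reasoned that C7-C3 would be able to close only after that contact had pulled C3 into range. The forecaster concluded that a single saddle point would be followed by the collapse of a zwitterion-like arrangement to the ring, so that the path would run in two stages. It judged that the transition state would be central, with C5-O4 advanced and C7-C3 still long. The forecaster argued that closing the ring and giving up the ketene's cumulated double bonds would both have to be paid for at the saddle point.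

A sceptic wants three things from the calculation: how high the top of the path is, where on the path it lies, and how the two new bonds run. Two conventions have to be fixed beforehand. In what follows, energies are given in electronic energy at B3LYP-D3(BJ)/def2-SVP in the gas phase, unless something else is named, and a barrier is counted from the complex of the two partners. Likewise, the bond orders are of Wiberg's kind, in the IAO basis.

Now the molecule itself: how far apart stand the atoms of the two new bonds near the start of the stretch in which they change? 2% into the stretch of the path in which the bonds change, the electronic energy at B3LYP-D3(BJ)/def2-SVP in the gas phase stands at 12.0 kcal/mol above the complex of the two partners; C7-C3 is 2.74 Å long (bond order 0.04), C5-O4 is 2.25 Å long (0.08).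

That is one point on the path and no more. What has to be known next is the top. How high is it? The calculation finds a 23.8 kcal/mol barrier in electronic energy above the complex of the two partners at B3LYP-D3(BJ)/def2-SVP in the gas phase. Can one figure be trusted alone? Beside it stands a 26.0 kcal/mol barrier in electronic energy above the complex of the two partners at ωB97M-V/def2-TZVP//B3LYP-D3(BJ)/def2-SVP in the gas phase. On the height of the top: the blind forecast of 32.0 kcal/mol for the barrier in electronic energy above the complex of the two partners at B3LYP-D3(BJ)/def2-SVP in the gas phase was 8.2 kcal/mol too high.

Where does that top lie? The transition state lies at 36% of the stretch of the path in which the bonds change. The blind forecast that the transition state would be central does not hold: judged by how far the bond changes have come, the transition state is early.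

Next comes the hardest question: do the two new bonds change together or one after the other? A mark for each bond is what has to be known. C5-O4 is half changed at 37% of the stretch of the path in which the bonds change. C7-C3 is half changed at 47% of that stretch. As for the sequence of the two bonds, the blind forecast that C5-O4 would change before C7-C3 along the path has the numbers leaning in its favour: they put C5-O4 ahead, though not by enough on every measure for a firm call.

Then the product end: what do the two bonds look like where the stretch closes? 99% into the stretch of the path in which the bonds change, the electronic energy at B3LYP-D3(BJ)/def2-SVP in the gas phase stands at 11.6 kcal/mol below the complex of the two partners; C7-C3 is 1.62 Å long (bond order 0.93), C5-O4 is 1.38 Å long (1.00).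

One question is left: how many stages has the path, seen whole? The blind forecast that the path would run in two stages does not hold: the path has a single stage.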